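`CC(C)(C)[C:5]1=[CH:2][C@@H:6]2[O:7][C:4](=O)[C@@:8]1(Cl)[CH:11]=[CH:3]2>>O=[C:4]=[O:7].CC(C)(C)[c:5]1[c:8](Cl)[cH:11][cH:3][cH:6][cH:2]1`

`COc1ccc([C:5]2=[CH:2][C@H:6]3[O:7][C:4](=O)[C@:8]2(Cl)[CH:11]=[CH:3]3)cc1>>O=[C:4]=[O:7].COc1ccc(-[c:5]2[c:8](Cl)[cH:11][cH:3][cH:6][cH:2]2)cc1`

As drawn, from left to right, either reaction is a retro-Diels-Alder loss of carbon dioxide from the bicyclic adduct of a 2-pyrone and an alkyne.

Swap the tert-butyl group on C5 of the tert-butyl member for a 4-methoxyphenyl group and you have the 4-methoxyphenyl member; the bicyclic frame and its chlorine stay as drawn. Each adduct is a bicyclic lactone with C6 and C8 as bridgeheads. Three two-atom bridges join them: C5-C2, drawn double; C11-C3, also drawn double; and the lactone link O7-C4, where C4 is the carbonyl carbon. Each ring of the frame has six members. C8 carries the chlorine and C6 a hydrogen.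

In both reactions two bonds break, C8-C4 and C6-O7, and no new bond forms between separate atoms. C4 departs with O7 and its carbonyl oxygen, and O7-C4 rises to a double bond, which gives carbon dioxide. The remaining six carbons, C5, C2, C6, C3, C11 and C8, make up a benzene ring.

The changed group sits on C5. C5 holds neither breaking bond, but it is bonded directly to C8, one end of C8-C4, and lies one carbon, C2, away from C6, one end of C6-O7. The tert-butyl group joins C5 through a carbon carrying three methyl groups. The 4-methoxyphenyl group joins C5 through a ring carbon, with the methoxy group on the ring carbon opposite.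

Both reactions give carbon dioxide. The second product is a chlorobenzene with the tert-butyl group or the 4-methoxyphenyl group on the ring carbon next to the chlorine.

For either member a barrier is the height above the reactant at its lowest located minimum; both levels use one set of geometries, optimised at B3LYP-D3(BJ)/def2-SVP; the numbers compared are electronic energies in the gas phase; a gap is called only where it is larger than 1.0 kcal/mol.

At B3LYP-D3(BJ)/def2-SVP one finds a barrier of 13.6 kcal/mol for the tert-butyl member and of 12.5 kcal/mol for the 4-methoxyphenyl member: the 4-methoxyphenyl member has the lower barrier, by 1.1 kcal/mol.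

At ωB97M-V/def2-TZVP the calculation gives 18.3 kcal/mol for the tert-butyl member and 17.5 kcal/mol for the 4-methoxyphenyl member, a gap of 0.8 kcal/mol: too close to call.

Between B3LYP-D3(BJ)/def2-SVP and ωB97M-V/def2-TZVP the two barriers move by +4.7 kcal/mol (the tert-butyl member) and +5.0 kcal/mol (the 4-methoxyphenyl member); the gap, the 4-methoxyphenyl member's barrier less the tert-butyl member's, goes from -1.1 kcal/mol to -0.8 kcal/mol: a move of 0.3 kcal/mol.

Over 329 counted pairs, made of 247 reactions of this class, a barrier's move has a median size of 4.9 kcal/mol, a gap's move one of 0.2 kcal/mol, and eight of ten gaps move by no more than 0.4 kcal/mol; where the gap is called at B3LYP-D3(BJ)/def2-SVP, in 129 pairs, the order holds at ωB97M-V/def2-TZVP in 118, turns in none and is too close to call in 11; this pair is one of those counted.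

For a further pair of this class, the estimate of the gap at ωB97M-V/def2-TZVP is the gap at B3LYP-D3(BJ)/def2-SVP, to within 0.4 kcal/mol in eight cases of ten; the barriers themselves move at least twice as far: 4.9 kcal/mol in the median against 0.2 kcal/mol; these numbers are on the change of level alone, not on how true either level is.

Worked on this pair: a move of 0.3 kcal/mol, within the allowance of 0.4 kcal/mol; the order of the two is called at B3LYP-D3(BJ)/def2-SVP and too close to call at ωB97M-V/def2-TZVP.

How often such an estimate holds was counted on some computed cases of the class; for further cases it may hold less often.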